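Study note, forecast against calculation. The forecaster could see the drawn structures, the list of bonds that change and what was being asked. It could see no number of the calculation: no energy, no length, no bond order. I want to read the step the same way, from the drawing forward.

The drawing: `C[N:2]=[C:7]=NC1CCCC1.C[C:1](=[O:9])[OH:3]>>C[NH:2]/[C:7](=N/C1CCCC1)[O:9][C:1](C)=[O:3]`.

The step drawn here, read from left to right, is an addition of a carboxylic acid to a carbodiimide over a ring of six, giving the O-acylisourea.

Partner A is `C[N:2]=[C:7]=NC1CCCC1`, which bears N2 and C7, and partner B is `C[C:1](=[O:9])[OH:3]`, which bears C1, O3, H3 and O9.

Reading partner A: C7 is the central carbon, drawn double to N2 and double to the second nitrogen, the one that carries the cyclopentyl ring. N2 carries the methyl group. Reading partner B: C1 carries a methyl group, O9 is drawn double to C1, and O3 is drawn single to C1 with H3 on it. On the right of the arrow, the former H3 sits on N2 and O9 sits on C7. N2-H3 forms, C7-O9 forms and O3-H3 breaks. In the drawn product C1-O3 rises to a double bond, O9-C1 drops to a single bond and N2-C7 drops to a single bond. The bond from C7 to the cyclopentyl-bearing nitrogen stays double, and O9 now bridges C1 and C7.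

From these structures the forecaster reasoned that no ions would need to form. It pictured the acid engaging through both oxygens in one cyclic array. The forecaster expected C7 to be strongly electrophilic and the nitrogen lone pair to be a good proton acceptor. It concluded that a cyclic addition of this kind should be a low-barrier process.

Then the moving proton. The forecaster thought an oxygen-hydrogen bond would be shorter than a nitrogen-hydrogen bond. It judged the acid to be a reasonably strong proton donor toward an imine-like nitrogen. The forecaster expected H3 to be a little past midway toward N2 and not yet fully transferred. The forecaster concluded that partial proton transfer and an incomplete carbon-oxygen bond would place the transition state centrally between reactant and product.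

Now to the calculation, and to what the step costs. Energies are given in enthalpy at ωB97M-V/def2-TZVP//B3LYP-D3(BJ)/def2-SVP in the gas phase, unless something else is named, and a barrier is counted from the separated molecules. The climb to the saddle point comes out as a barrier in enthalpy above the separated molecules at ωB97M-V/def2-TZVP//B3LYP-D3(BJ)/def2-SVP in the gas phase that comes to 6.1 kcal/mol. The blind forecast of 16.0 kcal/mol for the barrier in enthalpy above the separated molecules at ωB97M-V/def2-TZVP//B3LYP-D3(BJ)/def2-SVP in the gas phase came out 9.9 kcal/mol too high.

For the two ends of the arrow, the calculation arrives at a reaction energy in enthalpy between the separate, relaxed molecules of the two sides at ωB97M-V/def2-TZVP//B3LYP-D3(BJ)/def2-SVP in the gas phase that comes to -16.2 kcal/mol.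

How much does each partner have to deform on the way up? The electronic distortion energy of partner A at B3LYP-D3(BJ)/def2-SVP in the gas phase, 16.0 kcal/mol, is smaller than that of partner B, 48.2 kcal/mol. Next comes an electronic interaction energy of -64.2 kcal/mol between the two distorted partners at the transition state at B3LYP-D3(BJ)/def2-SVP in the gas phase. On the frontier orbitals, the gap from the HOMO of partner A to the LUMO of partner B at B3LYP-D3(BJ)/def2-SVP, 6.8 eV, is smaller than the gap from the HOMO of partner B to the LUMO of partner A at B3LYP-D3(BJ)/def2-SVP, 8.4 eV.

Now the geometry around the proton. The new bond to nitrogen ends up with an N2-H3 distance of 1.02 Å at the product end of the path. The optimised saddle point has an N2-H3 distance of 1.14 Å at the transition state. The forecast of 1.25 Å for N2-H3 came out 0.11 Å too long.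

On the acid side, the path opens with an O3-H3 distance of 1.00 Å at the reactant end of the path, and the saddle point has an O3-H3 distance of 1.40 Å at the transition state. The forecast of 1.20 Å for O3-H3 came out 0.20 Å too short.

The remaining forming bond comes in with a C7-O9 distance of 2.12 Å, and the product end has a C7-O9 distance of 1.42 Å at the product end of the path.

Lengths are one measure, and the electrons are another. By bond order is meant the Wiberg bond order in the IAO basis, by charge the IAO charge, at B3LYP-D3(BJ)/def2-SVP. Between the partners, partner A has given up 0.25 e of charge at the transition state, and partner B has taken up 0.25 e of charge at the transition state.

At the saddle point the three bonds on the drawn list stand with N2-H3 with a bond order of 0.59 at the transition state, O3-H3 with a bond order of 0.28 and C7-O9 with a bond order of 0.22. The bonds of the ring that switch between single and double in the drawing carry C1-O3 with a bond order of 1.46, N2-C7 with a bond order of 1.48 and O9-C1 with a bond order of 1.44.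

What remains is the position of the saddle point on the path. N2-H3 has covered 64% of the way to its product bond order, and O3-H3 has covered 65% of the way to its product bond order. C7-O9 has covered 24% of the way to its product bond order. On average the three forming and breaking bonds stand at 51% of their change in bond order. The blind forecast that the transition state would be central holds: the saddle point is central.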